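In `CCC/[CH:7]=[S+:5]/[O-:8].C[C:3]#[C:6]Br>>CCC[C@@H:7]1[S:5][O:8][C:3](C)=[C:6]1Br` the bonds that have to be made are C7-C6 and O8-C3, and none has to be broken outright: every atom keeps the neighbours it has in the drawn reactants and some take on new ones.

The step drawn here, read from left to right, is a 1,3-dipolar cycloaddition of a sulfine (a thiocarbonyl oxide) to an alkyne.

The sulfine offers a chain of three atoms: C7, S5 and O8. C7 carries a propyl group and one hydrogen and is joined to S5 by a double bond. S5 bears the formal positive charge, and O8, its neighbour, bears the formal negative charge. The two ends of that chain, C7 and O8, are the atoms that take up the new bonds. The alkyne offers C3 and C6, joined by a triple bond. C3 carries a methyl group and C6 carries a bromine atom. Read across the arrow, the labels pair C7 with the bromine-bearing C6, and O8 with the methyl-bearing C3.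

In the product, C7-S5 drops to a single bond and C6-C3 drops to a double bond. S5-O8 is drawn as a single bond on both sides of the arrow. The formal charges of the sulfine are gone from the drawn product. Its ring runs from C7 through S5, O8, C3 and C6 and back to C7. C7 is now a stereocentre, holding the propyl group, its hydrogen, S5 and C6, and it is drawn in one configuration. C6 keeps the bromine atom and C3 keeps the methyl group, and these two carbons carry the ring's double bond. O8 is joined to S5 and C3, and S5 bears no group outside the ring.

The drawing gives the connectivity at the two ends of the step and nothing on the path between them. At the saddle point the reacting atoms C7, S5, O8, C3 and C6 form a ring of five atoms.

How far a bond has come means the share that it has made of its change in Wiberg bond order between the path's two ends; energies are electronic, at B3LYP-D3(BJ)/def2-SVP, in the gas phase, counted from the complex of the two partners. The barrier comes to 17.7 kcal/mol, the reaction energy to -62.7 kcal/mol. The saddle point in numbers: C7-C6 2.28 Å (bond order 0.31) and O8-C3 2.21 Å (bond order 0.26). There the two forming bonds have come 27% of their way on the mean; in its class, 405 steps computed alike, the median is 30% and eight of ten lie between 28% and 31%: this step lies at the lower edge of that span, within a point of its end. Up to a reaction energy of -57.5 kcal/mol, their median, these steps make up the more downhill half, with saddle points at a median of 29%; the other half at 30%: within a point of each other: in this class the two halves do not part; this step is of the more downhill half. Over 87 classes computed alike the classes' saddle points lie at a median of 27% in the most downhill third of the classes, by their median reaction energies (-107.9 kcal/mol to -31.5 kcal/mol), of 39% in the middle third and of 51% in the third at the uphill end (-9.5 kcal/mol to +39.7 kcal/mol); this step's class, at -57.5 kcal/mol, stands in the first third; for related steps textbooks know this direction, the more downhill the earlier the saddle point, as the Hammond postulate. On a next step of this step's class allow for 2 points to either side of the class's median: eight of ten or more of its steps lie within that. A basis as small as def2-SVP describes oxidised sulfur poorly. With the geometries unchanged, a better level, ωB97M-V/def2-TZVP, gives this step a barrier of 24.6 kcal/mol and a reaction energy of -54.3 kcal/mol. At ωB97M-V/def2-TZVP the median reaction energy for this step's class would be about -50 kcal/mol in place of -57.5 kcal/mol.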